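Problem. An amidine and a diamine react as `[H]/[N:9]=[C:2](/C)N.N[CH2:1][CH2:6][NH2:7]>>C[C:2](N)([NH2:9])[CH2:1]N.[NH:7]=[CH2:6]`. Energies are given in electronic energy at B3LYP-D3/TZVP in the gas phase, unless something else is named, and a barrier is counted from the separate reactants, each as the data set optimised it on its own. The energies are the RGD1 data set's own, at B3LYP-D3/TZVP; the set assigned the saddle point to this reaction with a trained classifier and reports no path followed from it at a DFT level; bond orders and charges are ours, at B3LYP-D3(BJ)/def2-SVP on the data set's geometries. How high is the barrier, and what are the distances C1-C2, H7-N9, C1-C6 and N7-H7 at the transition state?

Solution. What has to be known before any number is asked for? The bonds. In `[H]/[N:9]=[C:2](/C)N` the carbon C2 carries a methyl group, an amino group and a double bond to N9. In `N[CH2:1][CH2:6][NH2:7]` two methylene carbons, C1 and C6, are joined, and each carries an amino group; H7 is a hydrogen on N7. In the product `C[C:2](N)([NH2:9])[CH2:1]N` C2 has four single bonds, one of them to C1, and N9 holds the former H7. The other product, `[NH:7]=[CH2:6]`, keeps C6 and N7 alone. Read side by side, the drawings say this: C1-C2 forms, H7-N9 forms, C1-C6 breaks, N7-H7 breaks. C6-N7 rises to a double bond, and C2-N9 drops to a single bond.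

What shape does that give the transition state? The atoms C2, C1, C6, N7, H7 and N9 can be counted round in a closed loop, so the reacting atoms form a ring of six.

Where do the four bonds stand in that ring? The calculation places the saddle point at lengths of 2.69 Å for C1-C2 and 1.07 Å for H7-N9 and 2.41 Å for C1-C6 and 1.64 Å for N7-H7 at the transition state.

On what common scale can bonds to hydrogen and bonds between carbons be held side by side? On the terms used from here on: by bond order is meant the Wiberg bond order in the IAO basis, by charge the IAO charge, at B3LYP-D3(BJ)/def2-SVP on the data set's geometries. How much of each change is present at the saddle point? For the hydrogen, N7-H7 has made 79% of its change in bond order at the transition state, and H7-N9 has made 76% of its change in bond order. For the carbon skeleton, C1-C6 has made 68% of its change in bond order, while C1-C2 has made 27% of its change in bond order. Which bond stands back among the four? At the transition state, H7-N9 is further along than C1-C2, and C1-C6 is further along than C1-C2 at the transition state.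

What does C1 look like, held between an old partner and a new one? The calculation gives a charge of -0.38 e on C1 at the transition state, beside a charge of 0.28 e on C2.

Where does the saddle point lie as a whole? On average the four forming and breaking bonds stand at 63% of their change in bond order, and the saddle point is late.

Now the height. The calculation gives a barrier of 72.2 kcal/mol in electronic energy at B3LYP-D3/TZVP in the gas phase (above the separate reactants, each as the data set optimised it on its own). How do the two sides compare in energy? The calculation gives a reaction energy of 13.7 kcal/mol in electronic energy at B3LYP-D3/TZVP in the gas phase (between the molecules of the two sides, each as the data set optimised it on its own). And what does the back reaction, imine plus triamine, have to climb? It faces a reverse barrier of 58.5 kcal/mol in electronic energy at B3LYP-D3/TZVP in the gas phase (above the separate products, each as the data set optimised it on its own).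

The answer: a barrier of 72.2 kcal/mol in electronic energy at B3LYP-D3/TZVP in the gas phase (above the separate reactants, each as the data set optimised it on its own); C1-C2 at 2.69 Å and H7-N9 at 1.07 Å and C1-C6 at 2.41 Å and N7-H7 at 1.64 Å at the transition state. A second calculation, at the more reliable ωB97M-V/def2-TZVP//B3LYP-D3(BJ)/def2-SVP and with each molecule at its lowest located minimum, gives this step a forward barrier of 83.1 kcal/mol.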